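The groups at the reacting atoms can be read off the step as drawn: `CS[C:1]([O:2][CH2:8][C:5](OC(F)(F)F)=[CH2:3])=[S:4]>>CS[C:1](=[O:2])[S:4][CH2:3][C:5](OC(F)(F)F)=[CH2:8]`. The step drawn here, read from left to right, is a [3,3] rearrangement of an O-allylic thiono compound to the S-allylic thiolo compound, drawn as one step. In the reactant `[CH2:3]=[C:5]([CH2:8][O:2][C:1](=[S:4])SC)OC(F)(F)F`, C1 carries three partners: a methylsulfanyl group, S4 by a double bond and O2 by a single bond. O2 is joined to the methylene carbon C8, and C8 is bonded to C5. C5 bears a trifluoromethoxy group and a double bond to the methylene end C3. Neither C8 nor C3 bears any group besides its two hydrogens. On the way to the product `[CH2:8]=[C:5]([CH2:3][S:4][C:1](=[O:2])SC)OC(F)(F)F`, the new bond S4-C3 forms and O2-C8 breaks. C1-O2 rises to a double bond, and S4-C1 drops to a single bond. C5-C3 drops to a single bond, and C8-C5 rises to a double bond. In the product, C1 has two sulfur neighbours, S4 and the sulfur of the methylsulfanyl group, and C8 is the methylene end. At the saddle point the reacting atoms form a ring of six atoms in a boat shape. Every structure stays as optimised in the gas phase; a solvent model changes the energy alone; every barrier here is an electronic energy at B3LYP-D3(BJ)/def2-SVP; each barrier stands above the reactant at its lowest located minimum. This step's barrier stands at 28.1 kcal/mol in the gas phase and at 26.5 kcal/mol in a conductor-like polarizable continuum model of acetonitrile; the shift with the change of medium is -1.6 kcal/mol. Among the steps counted for the class, 367 in all, the shift of the barrier has -1.6 kcal/mol as its median and -2.5 kcal/mol to -0.5 kcal/mol as the span of eight in ten; this step, itself counted, lies within that span. Should a further step of the class come up, the barrier in the conductor-like model of acetonitrile is estimated as the one in the gas phase less 1.6 kcal/mol; the margin on that is 1.1 kcal/mol, the farthest that the span runs from its median; the margin speaks of the shift alone and leaves open whether the continuum model is right; more than half of the median shift is margin here (1.1 kcal/mol of 1.6 kcal/mol): the direction carries to a further step, the size much less so. For the step at hand, 28.1 kcal/mol less 1.6 kcal/mol gives 26.5 kcal/mol, the very value computed in the conductor-like model of acetonitrile, to the tenth; without the 1.6 kcal/mol of the rule the gap is 1.6 kcal/mol.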